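`CC(C)(C)[S@:2]([CH2:1][CH:6]=[CH2:8])=[O:4]`

Start at the sulfur S2 in `CC(C)(C)[S@:2]([CH2:1][CH:6]=[CH2:8])=[O:4]>>CC(C)(C)[S:2][O:4][CH2:8][CH:6]=[CH2:1]`: on it you find a tert-butyl group, the oxygen O4 and the methylene carbon C1. The step drawn here, read from left to right, is a [2,3]-sigmatropic rearrangement of an allylic sulfoxide or selenoxide (the Mislow-Evans type).

What else sits next to the reacting atoms? C1 is joined to C6, a carbon with one hydrogen, and C6 is double-bonded to the terminal methylene carbon C8. Read along the left-hand molecule and you get a chain of five atoms: O4, S2, C1, C6, C8. Its two ends, O4 and C8, share no bond as drawn. S2 is drawn with a defined configuration. The tert-butyl group carries no labels, and none of its bonds changes. At the saddle point the reacting atoms S2, O4, C8, C6 and C1 form a ring of five atoms.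

Which bonds change? One bond forms and one breaks. C8-O4 forms, and this is the new bond of the right-hand molecule: O4, joined to sulfur alone on the left, now bears S2 and C8. C1-S2 breaks, so S2 now bears the tert-butyl group and O4, and with two partners it has no configuration left to draw. S2-O4 drops to a single bond.

What happens in the carbon chain? C6-C1 rises to a double bond, which makes C1 a terminal methylene carbon. C8-C6 drops to a single bond, which makes C8 a methylene carbon bound to oxygen. Does any carbon-carbon bond break? No: C1, C6 and C8 stay joined in the same order, and C6 keeps its one hydrogen.

B3LYP-D3(BJ)/def2-SVP, gas phase, for energies, geometries and harmonic frequencies alike; in this class one molecule passes through the saddle point, and both barriers count from the reactant at its lowest located minimum. Zero-point energy is what a molecule's vibrations keep at absolute zero; a barrier takes in its change from starting point to saddle point. In electronic energy 14.2 kcal/mol, with zero-point energy 13.8 kcal/mol: this reaction's correction comes to -0.4 kcal/mol. In the 114 reactions counted for this class the median correction is -0.7 kcal/mol, four in five from -1.0 kcal/mol to -0.5 kcal/mol. For a further reaction of the class: its electronic barrier less 0.7 kcal/mol, margin 0.3 kcal/mol: enough in at least four of five counted reactions. Here: 13.5 kcal/mol with the median correction, 13.8 kcal/mol by the calculation: 0.3 kcal/mol apart, inside the margin. This step's electronic barrier is better taken from ωB97M-V/def2-TZVP, which on the same geometries gives 27.1 kcal/mol.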